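`C[O:3][C:4][CH2:9]c1ccoc1`

Start with the left-hand structure. C4 has two neighbours, the methoxy oxygen O3 and C9. C9 is a methylene carbon that also holds a furan ring, and one of its two hydrogens is H9. So the oxygen sits directly on one reacting carbon and the furan ring directly on the other.

Here is the reaction as drawn: `C[O:3][C:4][CH2:9]c1ccoc1>>C[O:3]/[CH:4]=[CH:9]/c1ccoc1`.

The step drawn here, read from left to right, is a 1,2-shift of hydrogen in a singlet carbene.

H9 leaves C9 and ends up on C4. H9-C4 forms, H9-C9 breaks, and C9-C4 rises to a double bond. The methoxy group stays on C4, and the furan ring stays on C9.

A synthetic chemist asks for one number for this move, yet one saddle point can carry several correct numbers. How high is the barrier? From where is it counted? What happens to it with another method, and with a solvent around it?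

A reference comes first. The setting, unless another is named: electronic energy, ωB97M-V/def2-TZVP//B3LYP-D3(BJ)/def2-SVP, the gas phase, with a barrier measured from the reactant at its lowest located minimum.

On that footing, the saddle point for moving H9 stands at a 19.2 kcal/mol barrier at ωB97M-V/def2-TZVP//B3LYP-D3(BJ)/def2-SVP in the gas phase, in electronic energy, above the reactant at its lowest located minimum.

The path also has a starting point of its own. From there, the same saddle point carries a 19.7 kcal/mol barrier at ωB97M-V/def2-TZVP//B3LYP-D3(BJ)/def2-SVP in the gas phase, in electronic energy, above the minimum at the reactant end of the path.

Now for the choice of method. Keeping the structures of the saddle point and of the minima on both sides as B3LYP-D3(BJ)/def2-SVP gave them, the barrier in electronic energy above the reactant at its lowest located minimum in the gas phase is 17.8 kcal/mol at B3LYP-D3(BJ)/def2-SVP, 20.2 kcal/mol at M06-2X/6-31G(d), 18.3 kcal/mol at ωB97X-D/def2-SVP and 19.2 kcal/mol at ωB97M-V/def2-TZVP.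

Each result can also be set against the method that produced the structures. With B3LYP-D3(BJ)/def2-SVP as the reference, M06-2X/6-31G(d)//B3LYP-D3(BJ)/def2-SVP gives a barrier, counted from the reactant at its lowest located minimum, that is 2.4 kcal/mol higher, in electronic energy in the gas phase. In the same way, with B3LYP-D3(BJ)/def2-SVP as the reference, ωB97X-D/def2-SVP//B3LYP-D3(BJ)/def2-SVP moves the barrier, counted from the reactant at its lowest located minimum, by no more than 0.5 kcal/mol, in electronic energy in the gas phase: the two values count as about the same.

Last, what does a solvent do to the count? Two solvents were tried, each with two continuum models. At B3LYP-D3(BJ)/def2-SVP, in electronic energy, a conductor-like polarizable continuum model of acetonitrile in place of the gas phase moves the barrier, counted from the reactant at its lowest located minimum, by 0.1 kcal/mol: the two values count as about the same; at B3LYP-D3(BJ)/def2-SVP, in electronic energy, the SMD (solvation model based on density) continuum model of acetonitrile in place of the gas phase moves the barrier, counted from the reactant at its lowest located minimum, by 0.3 kcal/mol: the two values count as about the same.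

Next comes the second solvent. At B3LYP-D3(BJ)/def2-SVP, in electronic energy, a conductor-like polarizable continuum model of toluene in place of the gas phase moves the barrier, counted from the reactant at its lowest located minimum, by 0.1 kcal/mol: the two values count as about the same; at B3LYP-D3(BJ)/def2-SVP, in electronic energy, the SMD (solvation model based on density) continuum model of toluene in place of the gas phase moves the barrier, counted from the reactant at its lowest located minimum, by 0.3 kcal/mol: the two values count as about the same.

Where does the step lead? It leads to `CO/C=C/c1ccoc1`, with the methoxy group and the furan ring on the two ends of the new double bond.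

The step shows a reaction energy of -50.3 kcal/mol at ωB97M-V/def2-TZVP//B3LYP-D3(BJ)/def2-SVP in the gas phase, in electronic energy, between the minima at the two ends of the path.

It also shows a reaction energy of -55.8 kcal/mol at B3LYP-D3(BJ)/def2-SVP in the gas phase, in electronic energy, between the minima at the two ends of the path.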